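In `C[C:1]#[C:2][CH2:5][N@@+:8](C)(c1cc(F)cc(F)c1)[O-:3]>>C[C:1](=[C:2]=[CH2:5])[O:3][N:8](C)c1cc(F)cc(F)c1`, C1-O3 forms and C5-N8 breaks. The step drawn here, read from left to right, is a [2,3] shift of propargylamine N-oxides to O-allenyl hydroxylamines. The reacting atoms lie along one chain: O3 is bonded to N8, N8 to C5, C5 to C2, and C2 to C1, so the oxygen has to reach the alkyne carbon at the other end of that chain. On the left, N8 carries a formal positive charge and O3 a formal negative one; on the right, both are neutral. N8 also bears a methyl group and a phenyl ring with two fluorine atoms, and both groups stay on it. C1 bears the other methyl group, which stays there too. The carbon skeleton is rewritten as well: C1-C2, drawn as a triple bond on the left, is drawn double on the right, and C2-C5, drawn single on the left, gains double-bond character and ends up as the second double bond of an allene unit.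

Charges are IAO charges and bond orders are Wiberg bond orders in the IAO basis, at B3LYP-D3(BJ)/def2-SVP. With these two measures and the bond lengths, several questions can be put to the transition state. How far apart are O3 and C1 there, and how stretched is C5-N8? Which of the two bonds has come further? What is happening along the carbon chain meanwhile? What becomes of the charge on the oxygen and on the methylene carbon? Where between reactant and product does the structure lie?

The breaking bond begins the path with C5-N8 at 1.54 Å at the reactant end of the path, and the new bond finishes it with C1-O3 at 1.40 Å at the product end of the path. The optimised saddle point has C1-O3 at 2.66 Å and C5-N8 at 1.98 Å at the transition state. Its bonding is described by a bond order of 0.09 for C1-O3 and a bond order of 0.48 for C5-N8. C1-O3 stands at 9% of its change in bond order, while C5-N8 stands at 45% of its change in bond order. At the transition state, C1-O3 is less advanced than C5-N8. Along the carbon chain, the same structure has a bond order of 1.26 for C2-C5 at the transition state and a bond order of 2.59 for C1-C2.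

The oxygen goes from -0.69 e on O3 at the reactant end of the path to -0.54 e on O3 at the transition state. The methylene carbon goes from -0.16 e on C5 at the reactant end of the path to -0.25 e on C5 at the transition state.

As for the position on the path, the two forming and breaking bonds have made 27% of their change in bond order on average, with a synchronicity of 0.34 at the transition state. This is an early transition state.

How high is the climb to this structure, and where does the step end? What follows is electronic energy at ωB97X-D/def2-TZVP on geometries from B3LYP-D3(BJ)/def2-SVP in the gas phase, with each barrier counted from the reactant at its lowest located minimum, wherever nothing else is named. The climb comes out as an 18.3 kcal/mol barrier in electronic energy above the reactant at its lowest located minimum at ωB97X-D/def2-TZVP//B3LYP-D3(BJ)/def2-SVP in the gas phase. The step closes with a reaction energy that comes to -18.5 kcal/mol in electronic energy between the reactant and the product, each at its lowest located minimum at ωB97X-D/def2-TZVP//B3LYP-D3(BJ)/def2-SVP in the gas phase.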